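`C[Si](C)(C)/[CH:5]=[CH:1]/[CH2:8][B:6](Cl)Cl>>C[Si](C)(C)[C@H:5]([CH:1]=[CH2:8])[B:6](Cl)Cl`

`CCC/[CH:5]=[CH:1]/[CH2:8][B:6](Cl)Cl>>CCC[C@H:5]([CH:1]=[CH2:8])[B:6](Cl)Cl`

Taken from left to right as drawn, the one reaction is a 1,3-borotropic shift of an allylboron compound and so is the other.

A single group separates the two structures: the trimethylsilyl member has a trimethylsilyl group on C5 where the propyl member has a propyl group. In the trimethylsilyl member silicon is the atom bonded to C5; in the propyl member it is a methylene carbon. On the left-hand side of each reaction the boron atom B6, with its two chlorines, is bonded to the methylene carbon C8, and C8 is bonded to C1, which is joined to C5 by a double bond. On the right-hand side B6 is bonded to C5, and C1 and C8 form a terminal vinyl unit attached to that carbon through C1. The right-hand side has the bond B6-C5, absent on the left, and B6-C8 is gone. C8-C1 rises to a double bond and C1-C5 drops to a single bond. The changed group stands on an atom whose bonds change, on both sides. On the left-hand side it is on the alkene carbon C5, with C1 between C5 and C8. On the right-hand side it shares C5 with B6 and C1, and C5 is a stereocentre bearing one hydrogen.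

For both members the reaction energy is taken between the reactant and the product, each at its lowest located minimum, right-hand side less left-hand side; the four numbers rest on the structures optimised in the gas phase; which member has the lower, that is the more negative, reaction energy is said only for differences above 1.0 kcal/mol; the four reaction energies are electronic energies, computed at B3LYP-D3(BJ)/def2-SVP. The trimethylsilyl member has a reaction energy of -5.6 kcal/mol in the gas phase, the propyl member one of 2.2 kcal/mol: a difference of 7.8 kcal/mol, and the trimethylsilyl member lies lower. In a conductor-like polarizable continuum model of toluene the trimethylsilyl member shows a reaction energy of -5.8 kcal/mol, the propyl member one of 2.2 kcal/mol; the trimethylsilyl member's reaction energy is the lower of the two, by 8.0 kcal/mol. The difference, the propyl member's reaction energy less the trimethylsilyl member's, is what a formal exchange would cost or give: the propyl member's reaction forwards together with the trimethylsilyl member's backwards. Putting the conductor-like model of toluene in place of the gas phase shifts the trimethylsilyl member's reaction energy by -0.2 kcal/mol and the propyl member's by 0.0 kcal/mol; with its sign, the difference is +7.8 kcal/mol before and +8.0 kcal/mol after the change, 0.2 kcal/mol apart. For this class the count runs over 88 pairs, which draw on 89 reactions: by size, reaction energies shift by 0.2 kcal/mol in the median and differences change by 0.2 kcal/mol; eight in ten differences change by no more than 0.4 kcal/mol; a lower member is named in the gas phase in 69 pairs; in the conductor-like model of toluene that member stays lower in 69, gives way in none, and the call is too close in none; this pair is part of that count. For a pair of the class that was not counted, take the difference as it stands in the gas phase and use that value in the conductor-like model of toluene: eight pairs out of ten stay within 0.4 kcal/mol; in 69 of the 69 ranked pairs the lower member stays the same; in this class one reaction energy alone shifts no more than a difference changes: 0.2 kcal/mol against 0.2 kcal/mol in the median; what is measured is the change of medium, not the error of the continuum model. The rule, applied to this pair, misses by 0.2 kcal/mol, within the 0.4 kcal/mol allowed; in the gas phase as in the conductor-like model of toluene, the lower reaction energy belongs to the trimethylsilyl member.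

How often such an estimate holds was counted on some computed cases of the class; for further cases it may hold less often.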